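Notes to self, groups first, labels as in `C/[N:9]=[C:7](\C)[CH-:4][N+:3]#[C:1]C1CC1>>C[n:9]1[c:7](C)[cH:4][n:3][c:1]1C1CC1`: C1 carries a cyclopropyl group, N9 a methyl group, C7 another methyl group, and C4 a single hydrogen.

The step drawn here, read from left to right, is a ring closure of a C-imidoyl nitrile ylide to an imidazole.

Left side: an open chain. N9 is double-bonded to C7, C7 singly bonded to C4, C4 singly bonded to N3, and N3 triple-bonded to C1. The formal charges are a minus on C4 and a plus on N3. C1 sits at one end of the chain, with the cyclopropyl carbon as its one other neighbour. N9 sits at the other end, with C7 and its methyl carbon as neighbours.

Right side: an imidazole, a five-membered ring with two nitrogens and no formal charge. The new bond is C1-N9, and it closes the ring. No bond breaks. Write the ring with alternating bonds and the drawn orders can be read off: C7-N9 drops to a single bond, C4-C7 rises to a double bond, and C1-N3 drops from a triple to a double bond. N9 now has three carbon neighbours: C1, C7 and its methyl carbon. C1 has three neighbours as well: N3, N9 and the cyclopropyl carbon.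

Each reaction energy is taken between the reactant and the product, each at its lowest located minimum; both levels are run on one set of geometries, from B3LYP-D3(BJ)/def2-SVP; all energies are electronic energies in the gas phase.

The reaction energy of this step is -59.3 kcal/mol at B3LYP-D3(BJ)/def2-SVP, -56.2 kcal/mol at B3LYP-D3(BJ)/def2-TZVP: a shift of +3.1 kcal/mol.

Among the 43 steps counted for this class, the same change of level shifts the reaction energy by +3.0 kcal/mol in the median, by +2.6 kcal/mol to +3.6 kcal/mol in eight of ten; among those counted, this step lies inside that span.

On a further step of the class, the class's rule gives that step's reaction energy at B3LYP-D3(BJ)/def2-TZVP as the one at B3LYP-D3(BJ)/def2-SVP plus 3.0 kcal/mol, usually to within 0.6 kcal/mol (how far that span reaches from its median); it is the shift's spread that the margin measures: how near either level comes to the true value is another matter.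

Worked on this step, -59.3 kcal/mol plus 3.0 kcal/mol makes -56.3 kcal/mol; the calculation at B3LYP-D3(BJ)/def2-TZVP has -56.2 kcal/mol; the two values lie 0.1 kcal/mol apart, inside the margin.

How often such an estimate holds was counted on some computed cases of the class; for further cases it may hold less often.

For steps of this kind the more reliable ωB97M-V/def2-TZVP puts the reaction energy about 10 kcal/mol lower than B3LYP-D3(BJ)/def2-TZVP does, which would make it about -66 kcal/mol for this step.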